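`CCC[C:6]#[N+:5][N-:9][C:7](OC)=[O:8]`

The one bond that has to be made joins C6 to O8 in `CCC[C:6]#[N+:5][N-:9][C:7](OC)=[O:8]>>CCC[c:6]1[n:5][n:9][c:7](OC)[o:8]1`, and no pair of atoms bonded on the left comes apart on the right. As drawn, from left to right, this step is a ring closure of an N-acyl nitrile imine to a 1,3,4-oxadiazole. The ring closes through the carbonyl oxygen of the alkoxycarbonyl group on nitrogen, not through that group's alkoxy oxygen. The reactant is an open chain. Its atom C6 carries a propyl group and is drawn with a triple bond to N5, which bears a formal positive charge. N9 bears the formal negative charge and links N5 to the carbonyl carbon C7, which is drawn with a double bond to O8 and carries a methoxy group. The product is a five-membered ring of two carbons, two nitrogens and one oxygen, with no formal charge on any atom. The new bond C6-O8 closes that ring by joining the two ends of the chain. In a Kekulé drawing of the ring, C6-N5 is a double bond where the reactant has a triple bond. N9-C7 rises to a double bond. C7-O8 drops to a single bond. O8, a terminal carbonyl oxygen in the reactant, becomes the ring oxygen, bonded to both C6 and C7. The level is B3LYP-D3(BJ)/def2-SVP in the gas phase, for geometries and harmonic frequencies too; both reaction energies are taken between the reactant and the product, each at its lowest located minimum, the reactant side's energy being taken off the product side's; in this class one molecule becomes another. This step's reaction energy: -20.0 kcal/mol in electronic energy, -18.6 kcal/mol with zero-point energy; the correction is +1.4 kcal/mol. Zero-point energy is what vibrations hold even at absolute zero; as many molecules leave as entered, and what changes is how stiff the vibrations are. Whatever the class, over 14,077 computed steps in which one molecule becomes another, the largest with 26 non-hydrogen atoms, the corrections have their median at 0.0 kcal/mol; -0.9 kcal/mol to +1.8 kcal/mol holds four in five; without a class to go by, the estimate is the electronic reaction energy itself, give or take 1.8 kcal/mol. The 134 steps counted for this class have their median correction at +1.6 kcal/mol, and four in five of the corrections lie between +1.5 kcal/mol and +1.9 kcal/mol; the step told here stands under that range. The finer rule puts the reaction energy with zero-point energy of a further step of the class at its electronic reaction energy plus 1.6 kcal/mol, margin 0.3 kcal/mol, that range's farthest reach from its median; neither margin says how accurate a reaction energy is at this level: each measures the spread of the correction. On this step the coarser rule adds nothing: -20.0 kcal/mol against -18.6 kcal/mol computed, 1.4 kcal/mol apart, inside the coarser rule's margin of 1.8 kcal/mol. The class's rule, worked likewise: -20.0 kcal/mol plus 1.6 kcal/mol gives -18.4 kcal/mol, 0.2 kcal/mol from the computed -18.6 kcal/mol, inside the class's margin of 0.3 kcal/mol; on this step the class's rule is the closer of the two; since the class's margin is the longer side of the class's range, a step beyond the end nearer the median can still lie inside that margin. B3LYP-D3(BJ)/def2-SVP puts this step's electronic reaction energy too high: on the same geometries ωB97M-V/def2-TZVP gives -28.6 kcal/mol.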